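In `CC(C)C/[C:7]([CH3:4])=[N:2]\[OH2+:5]>>CC(C)C[C:7]#[N+:2][CH3:4].[OH2:5]` the bonds to watch are three: C4-N2 forms, C4-C7 breaks and N2-O5 breaks. A fourth, C7-N2, is drawn double on the left and triple on the right.

Take the left side. `[CH3:4]/[C:7](CC(C)C)=[N:2]/[OH2+:5]` is a ketone oxime with a proton on its oxygen. C7 carries two carbon groups, the methyl carbon C4 and an isobutyl chain, and it is joined to N2 by the double bond. N2 carries O5, and O5 carries two hydrogens and the formal positive charge, so the group on nitrogen is a water molecule still attached through N2-O5. As drawn, C4 and O5 stand on opposite sides of the C7-N2 double bond, and the isobutyl chain stands on the same side as O5.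

Now the right side. `[CH3:4][N+:2]#[C:7]CC(C)C` is a nitrilium ion: C7 keeps its isobutyl chain, N2 now carries C4, and the formal positive charge stands on N2. `[OH2:5]` is plain water, O5 with its two hydrogens.

The bookkeeping is short. The methyl group leaves C7 and lands on N2, the very atom that gives up O5. N2 starts with C7 and O5 as neighbours and ends with C7 and C4. C7 starts with three neighbours and ends with two. This is the bond change of a Beckmann rearrangement, and every atom on the right was already there on the left, with nothing brought in from outside. The one cation comes apart into a cation and a neutral molecule. What does it cost to get across?

Energies are electronic, at B3LYP-D3(BJ)/def2-SVP; the barrier is counted from the minimum at the reactant end of the path; each number in a solvent rests on single points at the gas-phase geometries and is set against the gas phase; 0.5 kcal/mol or less counts as about the same.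

The calculation finds a barrier of 12.2 kcal/mol in the gas phase for this shift of C4 from C7 to N2.

Acetonitrile raises the barrier by 3.4 kcal/mol in the conductor-like model and raises it by 0.2 kcal/mol in SMD: the second counts as about the same as in the gas phase.

Toluene raises the barrier by 2.0 kcal/mol in the conductor-like model and leaves it unchanged to the tenth of a kcal/mol in SMD: the second counts as about the same as in the gas phase.

Acetonitrile leaves the barrier 1.4 kcal/mol above where toluene leaves it, both in the conductor-like model.

The charges are IAO charges.

The labelled atoms are the methyl carbon C4, the chain-bearing carbon C7, the nitrogen N2 and the oxygen O5, and at them C4-N2 forms, C4-C7 and N2-O5 break, and C7-N2 is drawn double on one side and triple on the other.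

The labelled atoms bear 0.24 e more charge, whatever its sign, at the transition state than at the reactant end of the path.

Of every 100 steps computed alike whose labelled atoms bear over 0.10 e more charge, signs aside, at the transition state, acetonitrile in the conductor-like model lowers the barrier in 64, leaves it about the same in 20 and raises it in 16: this step is one of the 16 with the higher barrier; in SMD acetonitrile leaves this step's barrier about the same. On the same geometries the more reliable ωB97M-V/def2-TZVP puts this step's gas-phase barrier about 7 kcal/mol lower than B3LYP-D3(BJ)/def2-SVP does, which would make it about 5 kcal/mol.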